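How many ways can these two molecules close a ring, and how do those ways compare?

Let us begin with the ring of five atoms in which the bonds change. Three of those atoms come from `C[N-:6][N+:5]#[C:7]c1ccc(F)cc1`. Read along that chain: N6 carries a methyl group and the formal negative charge, N5 carries the formal positive charge, and C7 is triply bonded to N5 and carries the fluorophenyl group. The other two atoms are the alkyne carbons of `COC[C:8]#[CH:1]`: C8 carries the methoxymethyl group and C1 carries a hydrogen.

Now look at the ends of the chain. C7 and N6 must each find a new partner, and the alkyne offers two carbons that differ from each other. That leaves two pairings, and each pairing forms two bonds.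

One pairing joins C7 to C1 and N6 to C8: `C[N-:6][N+:5]#[C:7]c1ccc(F)cc1.COC[C:8]#[CH:1]>>COC[c:8]1[n:6](C)[n:5][c:7](-c2ccc(F)cc2)[cH:1]1`. Its name here is the substituted carbon at nitrogen path, and the name tells you what to look for in the product `COC[c:8]1[cH:1][c:7](-c2ccc(F)cc2)[n:5][n:6]1C`: the carbon with the methoxymethyl group is bonded to the nitrogen with the methyl group. The other pairing joins C7 to C8 and N6 to C1: `C[N-:6][N+:5]#[C:7]c1ccc(F)cc1.COC[C:8]#[CH:1]>>COC[c:8]1[c:7](-c2ccc(F)cc2)[n:5][n:6](C)[cH:1]1`. This is the substituted carbon at carbon path, and in its product `COC[c:8]1[cH:1][n:6](C)[n:5][c:7]1-c1ccc(F)cc1` the carbon with the methoxymethyl group is bonded to C7, the carbon with the fluorophenyl group, while C1 and its hydrogen are bonded to N6. Both products hold a five-membered ring of three carbons and two nitrogens; what differs is the placing of the groups.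

We will need bond orders along the way, and the bond orders are of Wiberg's kind, in the IAO basis, at B3LYP-D3(BJ)/def2-SVP. Three questions are open. How long are the new bonds at each transition state, and how far have they come? How high is each barrier? And what, if anything, sets the two transition states apart?

Take the pairing of N6 with C8 to begin with. The optimised structure has C7-C1 at 2.33 Å and N6-C8 at 2.48 Å at the transition state of the substituted carbon at nitrogen path. In terms of bond order, C7-C1 stands at 16% of its change in bond order, and N6-C8 stands at 13% of its change in bond order.

Now turn to the pairing of N6 with C1. Its saddle point shows C7-C8 at 2.42 Å and N6-C1 at 2.33 Å at the transition state of the substituted carbon at carbon path. By the same measure of bond order, C7-C8 stands at 15% of its change in bond order, and N6-C1 stands at 16% of its change in bond order.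

Next come the heights. Unless something else is named, an energy here is an electronic energy at ωB97M-V/def2-TZVP on geometries from B3LYP-D3(BJ)/def2-SVP in the gas phase, and a barrier is counted from the separated molecules. Both paths start from the same two molecules. Side by side, the barrier in electronic energy above the separated molecules at ωB97M-V/def2-TZVP//B3LYP-D3(BJ)/def2-SVP in the gas phase on the substituted carbon at nitrogen path, 5.3 kcal/mol, and that on the substituted carbon at carbon path, 6.1 kcal/mol, are about the same. As a gap, the barrier in electronic energy above the separated molecules at ωB97M-V/def2-TZVP//B3LYP-D3(BJ)/def2-SVP in the gas phase of the substituted carbon at carbon path and that of the substituted carbon at nitrogen path lie 0.8 kcal/mol apart, which counts as about the same.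

Can one path be named over the other from these barriers? The substituted carbon at nitrogen path and the substituted carbon at carbon path lie too close to name a winner.

What, then, of the transition states themselves? The transition state is early in both paths. For the pairing of N6 with C1, the two new bonds can be set side by side: at the transition state of the substituted carbon at carbon path, N6-C1 and C7-C8 are about equally far along.

The far ends of the two paths come next. The reaction energy in electronic energy between the separate, relaxed molecules of the two sides at ωB97M-V/def2-TZVP//B3LYP-D3(BJ)/def2-SVP in the gas phase on the substituted carbon at nitrogen path, -116.9 kcal/mol, is lower than that on the substituted carbon at carbon path, -115.8 kcal/mol.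

And how far do the two barriers hang on the method? The barrier in electronic energy above the separated molecules at B3LYP-D3(BJ)/def2-SVP in the gas phase on the substituted carbon at nitrogen path, 1.8 kcal/mol, and that on the substituted carbon at carbon path, 2.7 kcal/mol, are about the same.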